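Across `N#[C:4][NH:6][C:7](O)=[O:1]>>[H]/[N:6]=[C:7](\O)[O:1][C:4]#N`, C4-O1 forms and N6-C4 breaks. This step is classed by the bonds that change in it: a carbon-oxygen bond forms, a carbon-nitrogen bond breaks, a carbon-nitrogen single bond becomes a double bond and a carbon-oxygen double bond becomes a single bond; the other members are steps that start from one molecule, taken from two public data sets and computed anew, that share this pattern. Of a structure only the changing bonds, and which of them have an atom in common, decide on membership; 10 non-hydrogen atoms is the largest member's size.

What is the starting molecule? It is an open-chain carbamic acid with a cyano group on its nitrogen. C4 is the cyano carbon: it has a triple bond to a nitrogen that carries no label and a single bond to N6. N6 bears one hydrogen and links C4 to C7. C7 is the acid carbon, bearing a hydroxyl group and a double bond to O1.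

Where does the cyano group end up? It passes from N6 to O1, the doubly bonded oxygen of the same molecule, and both of these atoms lie on C7.

What becomes of the two bonds at C7 that link it to N6 and O1? N6-C7 rises to a double bond, and C7-O1 drops to a single bond.

What is new in the product? N6 now bears its hydrogen and a double bond to C7, and O1 bridges C7 and the cyano carbon C4.

Which atoms make up the saddle point's ring? The reacting atoms C4, N6, C7 and O1 form a ring of four atoms there.

Counted from the minimum at the reactant end of the path: electronic energies, gas phase, geometries from B3LYP-D3(BJ)/def2-SVP throughout. This step's barrier is 67.1 kcal/mol at M06-2X/def2-TZVP and 65.9 kcal/mol at ωB97M-V/def2-TZVP: it moves by -1.2 kcal/mol. In its class, 122 steps computed alike, the same change comes to -2.3 kcal/mol in the median and to between -3.6 kcal/mol and -1.6 kcal/mol in eight of ten: this step lies over the upper end of that span. What carries over to a next step computed alike is the barrier at M06-2X/def2-TZVP plus the class's median, with an allowance of 1.3 kcal/mol, as an estimate of the barrier at ωB97M-V/def2-TZVP: the sum lay that near in eight of ten or more of the steps counted. With nothing added this step's barrier at M06-2X/def2-TZVP lies 1.2 kcal/mol from the one at ωB97M-V/def2-TZVP; the class's median brings it to 64.8 kcal/mol, which is 1.1 kcal/mol off: within the allowance; the allowance is the greater distance from the median to an end of the span, so a step past the end nearer the median may still lie within it. This step is itself among the 122 steps counted.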